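The link between the carbonyl carbon and the nitrogen of an amide is the part that moves in `c1(cc(cnc1)N)-c1c(n[c:3](s1)[NH:4][C:5]([C@@H]1NCCNC1)=[O:2])C(=O)C`, compound P, and in `[C:6]([NH:7][c:9]1cc(cc(F)c1)F)([c:10]1ccc(s1)Cn1c(cc(C)n1)C)=[O:8]`, compound Q. Each shows a rotation about the carbon-nitrogen bond of an N-aryl amide. In both drawings the amide nitrogen carries one hydrogen and one aromatic ring carbon, and the carbonyl carbon carries one oxygen and one further carbon. Both geometries and energies were taken from OrbMol v2, a neural network potential. The differences lie on both sides of the axis. In compound P, C5 is bonded to a ring carbon of a saturated piperazine, and N4 is bonded to C3 of a thiazole, a ring carbon between the ring sulfur and the ring nitrogen. That thiazole also bears an acetyl group and an aminopyridine ring. In compound Q, C6 is bonded to C10 of a thiophene, a ring carbon beside the sulfur, and N7 is bonded to C9 of a benzene ring with two fluorine atoms. The other carbon beside the thiophene sulfur carries a methylene link to a dimethylpyrazole.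

The side of O2 of compound P is held by C3 at the outset and by H4 at the finish. At the outset C5-N4 of compound P is 1.37 Å, at the top 1.46 Å, at the finish 1.38 Å. The group joined through C3-N4 of compound P turns as well. Barriers count from the starting form, in gas-phase electronic energy. The rotation requires a climb of 17.5 kcal/mol to the saddle point for compound P. A single starting conformer stands behind each barrier. The step of compound P ends 6.0 kcal/mol above its start. One way over the top was computed in each molecule, and more may exist.

The side of O8 of compound Q is held by C9 at the outset and by H7 at the finish. C6-N7 of compound Q is 1.37 Å at the outset, 1.45 Å at the top and 1.38 Å at the finish. C10-C6 of compound Q turns as well on the way. N7-C9 of compound Q turns as well on the way. The potential mimics ωB97M-V with def2-TZVPD. The turn about this axis demands a climb of 12.1 kcal/mol to the saddle point for compound Q. Counted from the start, the final form of compound Q is 3.5 kcal/mol higher.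

From compound Q to compound P the barrier goes up by 5.4 kcal/mol. The axis of compound P lies between a piperazine and a thiazole, and that of compound Q lies between a thiophene and a fluorinated benzene ring. These are different molecules, so a gap in barrier need not come from the axis alone.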